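`CN1[CH2:5][CH:7]=[CH:1][CH2:4]1>>Cn1[cH:5][cH:7][cH:1][cH:4]1.[H][H]`

`CC(=O)O[C:1]1=[CH:7][CH2:5]N(C)[CH2:4]1>>CC(=O)O[c:1]1[cH:7][cH:5]n(C)[cH:4]1.[H][H]`

As drawn, from left to right, either reaction is a loss of dihydrogen from a five-membered ring (a 1,4-elimination across the ring).

Both rings carry a methyl group on nitrogen, and both hold the same five ring atoms: the nitrogen, the methylene carbons C5 and C4 on either side of it, and C7 and C1, which are joined by the ring's double bond. The reactant of the hydrogen member is the plain dihydropyrrole, with one hydrogen on C1. In the acetoxy member an acetoxy group replaces that hydrogen, bound to C1 through an oxygen atom; this group is the one change between the two reactions. In both members C5-H5 and C4-H4 break, and H5-H4 forms. C5-C7 rises to a double bond, C1-C4 rises to a double bond, and C7-C1 drops to a single bond. C1 keeps its three neighbours, and no bond to it forms or breaks. It stands directly next to C4, an atom that loses a hydrogen, and two bonds away from C5. Each reaction gives dihydrogen and a pyrrole with its methyl group on nitrogen: the hydrogen member gives the unsubstituted ring carbons, the acetoxy member a pyrrole that retains the acetoxy group on C1.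

A gap is called only where it is larger than 1.0 kcal/mol; either member's barrier starts from the reactant at its lowest located minimum; no structure is optimised anew for the other kind of energy: geometries and harmonic frequencies are those of B3LYP-D3(BJ)/def2-SVP; every barrier below is computed at B3LYP-D3(BJ)/def2-SVP in the gas phase; for the free energies every molecule counts as an ideal gas at 1 atm and 298.15 K. In electronic energy, the hydrogen member has a barrier of 45.2 kcal/mol and the acetoxy member one of 47.4 kcal/mol: the hydrogen member has the lower one, by 2.2 kcal/mol. In free energy the calculation gives 41.3 kcal/mol for the hydrogen member and 43.0 kcal/mol for the acetoxy member; the hydrogen member's is the lower by 1.7 kcal/mol. Going from electronic energy to free energy, the barrier of the hydrogen member moves by -3.9 kcal/mol, that of the acetoxy member by -4.4 kcal/mol; the gap, the acetoxy member's barrier less the hydrogen member's, goes from +2.2 kcal/mol to +1.7 kcal/mol: a move of 0.5 kcal/mol. Among 213 counted pairs that 178 reactions of the class form, a single barrier moves by a median of 4.1 kcal/mol, the gap of a pair by a median of 0.3 kcal/mol, signs left aside; eight of ten gaps keep within 0.6 kcal/mol; among the 60 pairs with a called gap in electronic energy the order is the same in free energy for 41, the other way round for none and too close to call for 19; the count holds this pair too. For a further pair of this class, the gap in electronic energy stands for the gap in free energy, give or take 0.6 kcal/mol in eight cases of ten; a single barrier is another matter: its median move, 4.1 kcal/mol, is at least twice the gap's, 0.3 kcal/mol; these numbers are on the change of the kind of energy alone, not on how true the harmonic treatment is. Here the gap moves by 0.5 kcal/mol and so lies within the 0.6 kcal/mol that eight of ten keep; and the order stands: the lower barrier is the hydrogen member's in electronic energy and in free energy.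

How often such an estimate holds was counted on some computed cases of the class; for further cases it may hold less often.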